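`C/[CH:3]=[CH:7]\[C:1](N)=[CH:8]/N`

Student: What happens to the barrier of this ring closure when the hydrogen on C3 is replaced by an amino group?

Start with the drawn structures. The hydrogen member is `C/[CH:3]=[CH:7]\[C:1](N)=[CH:8]/N` and the amino member is `C/[C:3](N)=[CH:7]\[C:1](N)=[CH:8]/N`. Each has the chain C3, C7, C1, C8 with two double bonds. C8 carries an amino group, C1 carries another, and C3 carries a methyl group. The two ends of the chain join: C3-C8 forms, and the products `C[C@H:3]1[CH:7]=[C:1](N)[C@@H:8]1N` and `C[C:3]1(N)[CH:7]=[C:1](N)[CH:8]1N` are four-membered rings. The group that varies sits on C3, an atom that receives the new bond.

From the structures alone, a forecaster expected the extra amino group to be a burden. The forecaster reasoned that two chain ends which both bear donor groups would repel each other as the new bond forms. It reasoned that a C3 bearing hydrogen would pair with C8 as acceptor with donor. The forecaster argued that the amino group on C3 would give up its conjugation with the chain as C3 becomes tetrahedral. It thought that geminal substitution might help the closure, but it expected that help to be outweighed.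

Before any energy, the convention: what follows is electronic energy at ωB97M-V/def2-TZVP on geometries from B3LYP-D3(BJ)/def2-SVP in the gas phase wherever nothing else is named, with each barrier counted from the minimum at the reactant end of the path. On the ordering of the two members, the blind forecast that the hydrogen member would have the lower barrier does not hold: the barrier in electronic energy above the minimum at the reactant end of the path at ωB97M-V/def2-TZVP//B3LYP-D3(BJ)/def2-SVP in the gas phase for the amino member, 41.1 kcal/mol, is lower than that for the hydrogen member, 51.9 kcal/mol. The blind forecast of 3.0 kcal/mol for the gap by which the hydrogen member would lie below the other, both barriers taken in electronic energy above the minimum at the reactant end of the path at ωB97M-V/def2-TZVP//B3LYP-D3(BJ)/def2-SVP in the gas phase, came out 13.8 kcal/mol too large. Stated from one member to the other, the barrier in electronic energy above the minimum at the reactant end of the path at ωB97M-V/def2-TZVP//B3LYP-D3(BJ)/def2-SVP in the gas phase of the amino member lies 10.8 kcal/mol below that of the hydrogen member.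

Now the transition states, where the reacting atoms form a ring of four atoms. A word on terms: by bond order is meant the Wiberg bond order in the IAO basis, at B3LYP-D3(BJ)/def2-SVP. The bond to ask about is the new one at the substituted carbon. In the calculation C8-C3 stands at 48% of its change in bond order at the transition state of the hydrogen member, and C3-C8 stands at 43% of its change in bond order at the transition state of the amino member. As for its place along the path, the transition state is central in both members.

Where does each step end? At the product end, the reaction energy in electronic energy between the minima at the two ends of the path at ωB97M-V/def2-TZVP//B3LYP-D3(BJ)/def2-SVP in the gas phase for the amino member, 7.6 kcal/mol, is higher than that for the hydrogen member, 4.0 kcal/mol.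

The geometry's own level can be set beside all this. There the hydrogen member has a 49.0 kcal/mol barrier in electronic energy above the minimum at the reactant end of the path at B3LYP-D3(BJ)/def2-SVP in the gas phase for the hydrogen member. The amino member has a 39.6 kcal/mol barrier in electronic energy above the minimum at the reactant end of the path at B3LYP-D3(BJ)/def2-SVP in the gas phase for the amino member.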